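In `C/[N:8]=[CH:4]/[CH:9](O)[C:6](N)=O>>C[N:8]([C:6](N)=O)/[CH:4]=[CH:9]/O` the reactant is a short open chain: N8 carries a methyl group and is double-bonded to C4, C4 carries one hydrogen and is joined to C9, and C9 carries a hydroxyl group, one hydrogen and the carbonyl carbon C6 of a primary amide. The class of this step gathers steps that start from one molecule, drawn from a public data set and recomputed at one level, in each of which, as here, a carbon-nitrogen bond forms, a carbon-carbon bond breaks, a carbon-carbon single bond becomes a double bond and a carbon-nitrogen double bond becomes a single bond. The sorting looks at the changing bonds and at which of them share an atom, at nothing beyond in the molecule; the members hold up to 10 non-hydrogen atoms.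

The reactant is an imine with an alcohol carbon, C9, on its carbon end, and that alcohol carbon bears the amide. The four reacting atoms make one unbranched row, N8, C4, C9, C6, with N8 and C6 at its two ends. One bond forms and one breaks: C6-N8 forms, and C9-C6 breaks. The amide carbon C6 changes partner, from C9 to N8. Between them, C4-N8 drops to a single bond and C9-C4 rises to a double bond. At the saddle point these reacting atoms form a ring of four atoms. The product is new in two places. N8 now bears three carbons, the methyl carbon, C4 and the carbonyl carbon C6, and the group around C6 is a urea. C4 and C9 now share a double bond, each with one hydrogen, and the hydroxyl group on C9 makes that end an enol.

The two barriers are taken from the minimum at the reactant end of the path; one level serves throughout, B3LYP-D3(BJ)/def2-SVP in the gas phase, for geometries and harmonic frequencies too; in this class one molecule passes through the saddle point. Vibrations keep half a quantum each even at absolute zero: the zero-point energy; its change on the way to the saddle point goes into the barrier. This step's barrier goes from 63.9 kcal/mol in electronic energy to 62.1 kcal/mol with zero-point energy: by -1.8 kcal/mol. -2.1 kcal/mol is the median correction over 281 of the class's steps, and -3.2 kcal/mol to -1.4 kcal/mol holds four in five of them; the step told here lies inside that range. A margin of 1.1 kcal/mol around the electronic barrier less 2.1 kcal/mol took in at least four in five of these steps: keep it for a further step. Tried on this step: 63.9 kcal/mol with 2.1 kcal/mol taken off comes to 61.8 kcal/mol; the calculation gives 62.1 kcal/mol: 0.3 kcal/mol off, inside the margin.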